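The reaction as drawn is `O=[C:6]=[CH:1]Cl.C1[CH:7]=[CH:5]1>>O=[C:6]1[C@@H:1](Cl)[C@@H:5]2C[C@H:7]12`. The groups at the carbon atoms on the left can be read off directly. In the ketene `O=[C:6]=[CH:1]Cl`, C6 is the central carbon: it carries the oxygen atom by a double bond, bears no hydrogen, and is doubly bonded to C1. C1 bears a chlorine atom and one hydrogen, so the halogen stands directly on a carbon that takes part in the step, next to the carbonyl carbon C6. In the cyclopropene `[CH:5]1=[CH:7]C1`, C5 and C7 are joined by the double bond. Each bears one hydrogen, and each is bonded to the same methylene carbon, which closes the three-membered ring. Neither C5 nor C7 carries any further substituent. The two ends of this double bond thus bear the same groups as drawn, whereas C1 and C6 differ in everything they carry. The product is `O=C1[C@@H](Cl)[C@@H]2C[C@H]12`.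

As drawn, from left to right, this step is a [2+2] cycloaddition of a ketene with an alkene to a cyclobutanone.

Two bonds form, C1-C5 and C6-C7. Each joins a carbon of the ketene to a carbon of the cyclopropene: C1, the chlorine-bearing carbon, goes to C5, and C6, the carbonyl carbon, goes to C7. C1-C6 drops to a single bond and remains in the product as a ring bond. C7-C5 also drops to a single bond and also remains. No bond breaks outright, and every atom of the two reactants is found in the product. The carbon-oxygen double bond stands on both sides of the arrow, and the chlorine atom stays on C1. The methylene carbon carries no label, and none of its bonds changes.

In the product, a four-membered ring runs through C1, C6, C7 and C5. The three-membered ring of C5, C7 and the methylene carbon is still present, and the two rings share C7-C5. C6 is now a ketone carbon flanked by C1 and C7, and C1 holds chlorine, hydrogen, C6 and C5. The product is drawn with a defined configuration at C1, C5 and C7.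

A bond's progress is the share made of its change in Wiberg bond order from end to end of the path; the energies, electronic, in the gas phase, at B3LYP-D3(BJ)/def2-SVP, count from the complex of the two partners. 12.9 kcal/mol is the barrier, -56.1 kcal/mol the reaction energy. At the saddle point C1-C5 measures 2.70 Å (bond order 0.18) and C6-C7 measures 1.89 Å (bond order 0.43). 30%: so far, on the mean, the two forming bonds have come at the saddle point; over 53 steps of the class, computed alike, the median is 41%, and the middle eight tenths run from 26% to 49%: this step lies inside that span. These steps split at their median reaction energy, -28.4 kcal/mol: the more downhill half has its saddle points at a median of 30%, the other half at 47%: in this class the bonds have come less far at the saddle points of the more downhill steps; this step is of the more downhill half. Three classes computed alike, in the order of their median reaction energies, each with that median and with the median of how far the bonds have come at its saddle points: a Curtius rearrangement, 165 steps: -47.7 kcal/mol, 35%; this step's class, 53 steps: -28.4 kcal/mol, 41%; a loss of carbon dioxide from a 1,3,4-oxathiazol-2-one to a nitrile sulfide, 44 steps: +8.6 kcal/mol, 62%. Of every 100 steps of this step's class 0 have the bond in C1-C5's place further along at the saddle point, 100 the one in C6-C7's place, and in 0 the two are level or no call can be made; in this step C6-C7 is the further along. At the more reliable ωB97M-V/def2-TZVP the median reaction energy for the Curtius rearrangement would be about -56 kcal/mol in place of -47.7 kcal/mol. At ωB97M-V/def2-TZVP the median reaction energy for the loss of carbon dioxide from a 1,3,4-oxathiazol-2-one to a nitrile sulfide would be about +18 kcal/mol in place of +8.6 kcal/mol.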